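Start with what you can read off the drawing: `Cl[C:1]([CH:3]=[CH2:7])=[CH2:8].N#C[C:5]#[CH:2]>>N#C[C:5]1=[CH:2][CH2:7][CH:3]=[C:1](Cl)[CH2:8]1`. On the left stands a chain of four carbons with a chlorine on C1. C1 is an inner carbon of that chain and is joined to the methylene end C8, so the chlorine sits next to a reacting atom. C3, the other inner carbon, carries a hydrogen and is joined to the other methylene end, C7. On the right stands a chain with a cyano group on C5, so that group sits directly on a reacting atom, and C2 carries a hydrogen.

Which bonds must change? C7-C2 forms and C8-C5 forms, so the methylene end beside the chlorine-bearing carbon meets the cyano-bearing carbon. C3-C1 rises to a double bond, while C7-C3 and C1-C8 drop to a single bond. The triple bond C2-C5 becomes a double bond. Count around the drawn product and you find a six-membered ring: C5, C2, C7, C3, C1, C8.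

The step drawn here, read from left to right, is a Diels-Alder reaction with an alkyne as the dienophile.

At the saddle point the reacting atoms form a ring of six atoms. That saddle point and the minima on both sides were optimised at B3LYP-D3(BJ)/def2-SVP, and every other level here is a single point on those geometries. Two things are open for you. How high is the barrier at each level? And how far does the number differ from one level to the next?

Unless something else is named, an energy here is an electronic energy at B3LYP-D3(BJ)/def2-SVP in the gas phase and a barrier is counted from the separated molecules.

Take the differences first. What does a new basis set do under the same functional? In electronic energy in the gas phase, the change from B3LYP-D3(BJ)/def2-SVP to B3LYP-D3(BJ)/6-31G(d)//B3LYP-D3(BJ)/def2-SVP lowers the barrier, counted from the separated molecules, by 1.6 kcal/mol. And a new functional on the original basis set? In electronic energy in the gas phase, the change from B3LYP-D3(BJ)/def2-SVP to PBE0-D3(BJ)/def2-SVP//B3LYP-D3(BJ)/def2-SVP lowers the barrier, counted from the separated molecules, by 1.6 kcal/mol. What if you keep that new functional and change the basis set as well? In electronic energy in the gas phase, the change from B3LYP-D3(BJ)/def2-SVP to PBE0-D3(BJ)/def2-TZVP//B3LYP-D3(BJ)/def2-SVP moves the barrier, counted from the separated molecules, by 0.6 kcal/mol: the two values count as about the same. Finally, what of a third functional with yet another basis set? In electronic energy in the gas phase, the change from B3LYP-D3(BJ)/def2-SVP to ωB97X-D/6-311+G(d,p)//B3LYP-D3(BJ)/def2-SVP raises the barrier, counted from the separated molecules, by 5.1 kcal/mol.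

Now for the barriers themselves. One set of structures, the saddle point and the minima on both sides as optimised at B3LYP-D3(BJ)/def2-SVP, gives a barrier in electronic energy above the separated molecules in the gas phase of 14.8 kcal/mol at B3LYP-D3(BJ)/def2-SVP, 13.2 kcal/mol at B3LYP-D3(BJ)/6-31G(d), 13.2 kcal/mol at PBE0-D3(BJ)/def2-SVP, 14.2 kcal/mol at PBE0-D3(BJ)/def2-TZVP and 19.9 kcal/mol at ωB97X-D/6-311+G(d,p).

What about the whole step, with the two reactants on one side and the drawn product on the other? Take the levels in the same order. The geometry's own level comes to a -68.7 kcal/mol reaction energy in electronic energy between the separate, relaxed molecules of the two sides at B3LYP-D3(BJ)/def2-SVP in the gas phase. Next stands a -69.8 kcal/mol reaction energy in electronic energy between the separate, relaxed molecules of the two sides at B3LYP-D3(BJ)/6-31G(d)//B3LYP-D3(BJ)/def2-SVP in the gas phase. The following level brings a -79.5 kcal/mol reaction energy in electronic energy between the separate, relaxed molecules of the two sides at PBE0-D3(BJ)/def2-SVP//B3LYP-D3(BJ)/def2-SVP in the gas phase. Then comes a -74.3 kcal/mol reaction energy in electronic energy between the separate, relaxed molecules of the two sides at PBE0-D3(BJ)/def2-TZVP//B3LYP-D3(BJ)/def2-SVP in the gas phase. The row closes with a -70.1 kcal/mol reaction energy in electronic energy between the separate, relaxed molecules of the two sides at ωB97X-D/6-311+G(d,p)//B3LYP-D3(BJ)/def2-SVP in the gas phase.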